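The nitrone `COC(=O)C[N+:1](=[CH2:8])[O-:6]` has three neighbours on N1: O6, with the formal negative charge; C8, a methylene end joined to N1 by a double bond; and a second methylene carbon, which carries the ester group. In the alkene `CO/[CH:5]=[CH:7]/C`, C5 bears a methoxy group and C7 bears a methyl group. As drawn, the step reads `COC(=O)C[N+:1](=[CH2:8])[O-:6].CO/[CH:5]=[CH:7]/C>>COC(=O)C[N:1]1[CH2:8][C@@H:5](OC)[C@H:7](C)[O:6]1`.

As drawn, from left to right, this step is a 1,3-dipolar cycloaddition of a nitrone to an alkene.

Two bonds form, C8-C5 and O6-C7, and the product has a ring of five atoms: N1, C8, C5, C7 and O6. C8-N1 drops to a single bond, and C5-C7 drops to a single bond. The methoxy group stays on C5, the carbon now joined to C8, while the methyl group stays on C7, the carbon now joined to O6. The calculation locates an endo saddle point, with the methyl group as reference, in which the reacting atoms form a ring of five atoms.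

The saddle point and the minima on both sides were optimised at B3LYP-D3(BJ)/def2-SVP, and every other level named here is a single point on those geometries. How high does this one saddle point stand at each level? How far does each value lie from that of the geometry's own level? As a convention, the level is B3LYP-D3(BJ)/def2-SVP in the gas phase, the energies are given in electronic energy and a barrier is counted from the separated molecules, unless something else is named.

The starting value is a barrier of 12.3 kcal/mol above the separated molecules, in electronic energy at B3LYP-D3(BJ)/def2-SVP in the gas phase. The first single point leaves the dispersion term out and keeps the basis set. The saddle point then carries a barrier of 22.0 kcal/mol above the separated molecules, in electronic energy at B3LYP/def2-SVP//B3LYP-D3(BJ)/def2-SVP in the gas phase. The second single point changes the basis set, and the calculation arrives at a barrier of 21.1 kcal/mol above the separated molecules, in electronic energy at B3LYP/6-31G(d)//B3LYP-D3(BJ)/def2-SVP in the gas phase. The third returns to the first basis set with a different functional, and its result is a barrier of 11.5 kcal/mol above the separated molecules, in electronic energy at PBE0-D3(BJ)/def2-SVP//B3LYP-D3(BJ)/def2-SVP in the gas phase. The fourth changes both functional and basis set, which leads to a barrier of 18.1 kcal/mol above the separated molecules, in electronic energy at ωB97X-D/6-311+G(d,p)//B3LYP-D3(BJ)/def2-SVP in the gas phase.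

What separates the two ends of the step? The starting value here is a -30.8 kcal/mol reaction energy between the separate, relaxed molecules of the two sides, in electronic energy at B3LYP-D3(BJ)/def2-SVP in the gas phase. In the sequence used for the barriers, the next two values are a -24.2 kcal/mol reaction energy between the separate, relaxed molecules of the two sides, in electronic energy at B3LYP/def2-SVP//B3LYP-D3(BJ)/def2-SVP in the gas phase and a -26.8 kcal/mol reaction energy between the separate, relaxed molecules of the two sides, in electronic energy at B3LYP/6-31G(d)//B3LYP-D3(BJ)/def2-SVP in the gas phase. The remaining two are a -37.6 kcal/mol reaction energy between the separate, relaxed molecules of the two sides, in electronic energy at PBE0-D3(BJ)/def2-SVP//B3LYP-D3(BJ)/def2-SVP in the gas phase and a -33.1 kcal/mol reaction energy between the separate, relaxed molecules of the two sides, in electronic energy at ωB97X-D/6-311+G(d,p)//B3LYP-D3(BJ)/def2-SVP in the gas phase.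

Now the distance of each barrier from the starting value, beginning with the dispersion term. Here, at B3LYP-D3(BJ)/def2-SVP, in electronic energy, the D3(BJ) dispersion term lowers the barrier, counted from the separated molecules, by 9.7 kcal/mol. For the change of basis set together with the removal of the dispersion term, going from B3LYP-D3(BJ)/def2-SVP to B3LYP/6-31G(d)//B3LYP-D3(BJ)/def2-SVP, in electronic energy in the gas phase, raises the barrier, counted from the separated molecules, by 8.8 kcal/mol. For the next level in the sequence, going from B3LYP-D3(BJ)/def2-SVP to PBE0-D3(BJ)/def2-SVP//B3LYP-D3(BJ)/def2-SVP, in electronic energy in the gas phase, moves the barrier, counted from the separated molecules, by 0.8 kcal/mol: the two values count as about the same. And for the final one, going from B3LYP-D3(BJ)/def2-SVP to ωB97X-D/6-311+G(d,p)//B3LYP-D3(BJ)/def2-SVP, in electronic energy in the gas phase, raises the barrier, counted from the separated molecules, by 5.8 kcal/mol.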